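Let us stand at the board with what the forecaster could see: the drawn structures, the two bonds that change, and the question of how high the barrier stands and how long those bonds are at the saddle point. What it could not see is any number of the calculation. The step as drawn is `Cc1c([C@H]2CC[C@@H]([C@@H](C)NC(=O)c3ccc(Cl)cc3)CC2)ccn[c:1]1[F:8].c1ccc([S-:2])cc1>>Cc1c([C@H]2CC[C@@H]([C@@H](C)NC(=O)c3ccc(Cl)cc3)CC2)ccn[c:1]1[S:2]c1ccccc1.[F-:8]`.

As drawn, the step is an attack by an anion at an aromatic carbon that bears a halogen.

We read the drawing together. On the left, the substrate carries F8 on C1, and C1 is bonded to the ring nitrogen and to the ring carbon bearing the methyl group. The thiophenolate carries its negative charge on S2. On the right, C1-S2 forms and C1-F8 breaks, and F8 leaves as fluoride.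

The forecaster reasoned that the ring nitrogen could take up the negative charge, but it judged the ring to have no strong acceptor beyond that. It mistakenly thought a soft, delocalised thiolate would be a weak nucleophile, though such thiolates are generally strong ones, in aromatic substitution too. The forecaster argued that naked fluoride would be a much poorer anion than thiophenolate, and that expelling it would be costly. It concluded that the step should be uphill overall and that the transition state should lie on the late side. The forecaster pictured the sulfur bond as largely formed and the carbon-fluorine bond as clearly stretched but short of broken. It expected C1-S2 to be a little longer than in the product, and it expected C1-F8 to be clearly past its normal length. The forecaster thought the thiolate could bind to the amide hydrogen, and that reaching C1 might cost part of that contact. It expected that loss, the weak ring activation and the neighbouring methyl group to push the barrier up.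

A neural network potential named OrbMol v2 gave both geometries and energies. In what we write up next, the zero is the two partners' complex, in gas-phase electronic energy, save where noted.

On the sulfur side, the computation gives C1-S2 at 1.79 Å at the end of the path. Next to it stands a C1-S2 distance of 1.82 Å at the transition state, and the forecast of 2.00 Å for C1-S2 turned out 0.18 Å too long.

The fluorine side opens with C1-F8 at 1.35 Å in the path's first minimum. Then comes a C1-F8 distance of 1.77 Å at the saddle. The guess of 1.80 Å for C1-F8 ended up 0.03 Å too long.

To ask how far the two bonds have changed, we note that the charges and the Wiberg bond orders are those of GFN2-xTB. On the board we write C1-S2 with a bond order of 0.90 at the saddle point, beside C1-F8 with a bond order of 0.46.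

Now the charge on the two partners. The substrate has taken up charge at the transition state, and the thiophenolate has given up charge at the transition state.

We come to the energies. Across the step as drawn we get a reaction energy of 23.1 kcal/mol, from start to end of the path, where the products stay together as one complex. The climb comes out as a barrier of 28.0 kcal/mol. The blind guess of 27.0 kcal/mol for the barrier ended up 1.0 kcal/mol too low. One initial conformer lies behind the barrier. The potential stands in for ωB97M-V in def2-TZVPD. The energy of the saddle point was lowered by three tenths of a kcal/mol, to agree with DFT on similar steps.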